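`c1ccc(C[N:3]=[N+:2]=[N-:9])cc1.FC(F)(F)[C:8]#[CH:4]`

One group is all that changes here: the benzyl group on N3 of the azide `[N-]=[N+]=NCc1ccccc1` is swapped for the methylsulfonyl group of `CS(=O)(=O)N=[N+]=[N-]`. The alkyne stays the same in both runs, `[CH:4]#[C:8]C(F)(F)F`, with its trifluoromethyl group on C8 and its hydrogen on C4. Drawn out with labels, the benzyl reaction is `c1ccc(C[N:3]=[N+:2]=[N-:9])cc1.FC(F)(F)[C:8]#[CH:4]>>FC(F)(F)[c:8]1[n:9][n:2][n:3](Cc2ccccc2)[cH:4]1` and the methylsulfonyl reaction is `CS(=O)(=O)[N:3]=[N+:2]=[N-:9].FC(F)(F)[C:8]#[CH:4]>>CS(=O)(=O)[n:3]1[n:2][n:9][c:8](C(F)(F)F)[cH:4]1`.

Reading those drawings, I count two new bonds, N3-C4 and N9-C8. The product in each case is a five-membered ring with three nitrogens in a row. The changed group sits directly on N3, an atom that gains a bond. N9, the other nitrogen that gains a bond, stands at the opposite end of the three-nitrogen chain, and it ends up joined to C8, the carbon with the trifluoromethyl group.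

So three things are open when I swap one group for the other. How high is the barrier with each group? Does the swap show at N3-C4, the bond on the changed atom, or at N9-C8, the bond at the opposite end of the chain? And where does each reaction finish?

The barrier question comes up front. On energies, unless the sentence names something else, read every energy as electronic energy at ωB97M-V/def2-TZVP on geometries from B3LYP-D3(BJ)/def2-SVP in the gas phase and every barrier as measured from the separated molecules. In the calculation, going from the benzyl member to the methylsulfonyl member raises the barrier in electronic energy above the separated molecules at ωB97M-V/def2-TZVP//B3LYP-D3(BJ)/def2-SVP in the gas phase by 2.4 kcal/mol, from 15.7 kcal/mol to 18.1 kcal/mol.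

Next I go to the two transition states and read them bond by bond. For the progress of each bond, the bond orders are of Wiberg's kind, in the IAO basis, at B3LYP-D3(BJ)/def2-SVP. N3-C4 is the bond to ask about now: it starts from the atom that carries the changed group. The benzyl member shows lengths of 2.13 Å for N3-C4 and 2.25 Å for N9-C8 at the transition state of the benzyl member. The methylsulfonyl member shows lengths of 2.15 Å for N3-C4 and 2.20 Å for N9-C8 at the transition state of the methylsulfonyl member. Laid side by side, the two members are about the same in the N3-C4 distance, the share of its change in bond order that N3-C4 has made and the share of its change in bond order that N9-C8 has made, all at the transition state.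

That leaves N9-C8, at the opposite end of the azide chain. How do the two members compare there? N9-C8 at the transition state of the methylsulfonyl member, 2.20 Å, is shorter than that bond at the transition state of the benzyl member, 2.25 Å.

Now each structure on its own, with its two new bonds set against each other. N9-C8 at the transition state of the benzyl member, 2.25 Å, is longer than N3-C4, 2.13 Å, and N3-C4 at the transition state of the methylsulfonyl member, 2.15 Å, is shorter than N9-C8, 2.20 Å. Do those distances mean that one bond has come further than the other in either member? Going by progress, at the transition state of the benzyl member, N3-C4 and N9-C8 are about equally far along, and N3-C4 and N9-C8 are about equally far along at the transition state of the methylsulfonyl member. And where along the path does the saddle point stand? The transition state is early in both members.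

That leaves the end of the step, the finished ring with the benzyl or the methylsulfonyl group on N3. The reaction energy in electronic energy between the separate, relaxed molecules of the two sides at ωB97M-V/def2-TZVP//B3LYP-D3(BJ)/def2-SVP in the gas phase for the methylsulfonyl member, -70.0 kcal/mol, is higher than that for the benzyl member, -81.2 kcal/mol.

One more reading of the barriers remains, from the method behind the geometries. There, the barrier in electronic energy above the separated molecules at B3LYP-D3(BJ)/def2-SVP in the gas phase for the methylsulfonyl member, 12.4 kcal/mol, is higher than that for the benzyl member, 10.6 kcal/mol.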